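Note to self, this step as drawn: `C[C:8]([CH3:6])=[CH:5][C-:3](C)[N+:9]#[C:4]c1ccc(F)cc1>>C[C:8](=[CH2:6])/[CH:5]=[C:3](C)\[N:9]=[CH:4]\c1ccc(F)cc1`. Groups at the reacting atoms: C6 is one of two methyl groups on C8, and the other one carries no label. C8 is double-bonded to C5, and C5 has a single hydrogen on it. C4 has a para-fluorophenyl group on one side and N9 on the other, with no hydrogen on it. C3 carries a methyl group and stands between C5 and N9.

As drawn, from left to right, this step is a [1,6] shift of hydrogen from a methyl group, cis to the dipole on the far carbon of the vinyl group, to the nitrile carbon of a C-vinyl nitrile ylide, giving a 2-azatriene.

The left-hand molecule is an open chain with two formal charges, minus on C3 and plus on N9, and a carbon-nitrogen triple bond runs from that nitrogen to C4. The right-hand molecule is an open chain with no formal charges and three double bonds along its backbone, each separated from the next by a single bond. The new bond is H6-C4, and the bond that is lost is H6-C6: H6 passes from C6 to C4. Counting hydrogens on the drawing, C6 has three on the left and two on the right, ending as a methylene end, while C4 has none on the left and one on the right. The carbon-nitrogen triple bond is drawn as a double bond on the right. C6-C8 rises to a double bond. C5-C3 rises to a double bond, drawn with C8 and N9 cis on it. C8-C5 drops to a single bond.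

The two levels differ in how the energy is computed, not in the structures: the geometries are those of B3LYP-D3(BJ)/def2-SVP; all energies are electronic energies in the gas phase; reaction energies are differences between the reactant and the product, each at its lowest located minimum.

The reaction energy of this step is -25.0 kcal/mol at B3LYP-D3(BJ)/def2-SVP, -26.9 kcal/mol at ωB97M-V/def2-TZVP: a shift of -1.9 kcal/mol.

Within the class, over 166 counted steps, the median shift is -4.0 kcal/mol and eight of ten fall between -5.5 kcal/mol and -2.6 kcal/mol; among those counted, this step lies over that span.

For a further step in this class, the estimate of the reaction energy at ωB97M-V/def2-TZVP is the value at B3LYP-D3(BJ)/def2-SVP less 4.0 kcal/mol, allowing 1.5 kcal/mol (how far that span reaches from its median); the margin is on the shift between the two levels alone, not on how accurate either level is.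

Worked on this step, -25.0 kcal/mol less 4.0 kcal/mol makes -29.0 kcal/mol, against -26.9 kcal/mol at ωB97M-V/def2-TZVP; the two values lie 2.1 kcal/mol apart, outside the margin; without the median shift the two values lie 1.9 kcal/mol apart: on this step the rule widens the gap.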